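Study notes, drawn step: `Br/[C:3](=[CH:5]\CCC[CH:2]=[CH2:8])[CH:9]=[CH2:4]>>Br[C:3]1=[CH:9][CH2:4][CH2:8][C@@H:2]2CCC[C@H:5]21`. Start with what sits on the reacting carbons. C5 is double-bonded to C3 and carries a three-carbon chain that ends at C2. C2 is double-bonded to the methylene end C8. C3 bears the bromine and links C5 to C9, and C9 is double-bonded to the methylene end C4. Bromine therefore sits right next to C5, on a carbon that gets no new bond.

Two bonds form, C5-C2 and C4-C8. C3-C9 rises to a double bond, and C5-C3, C9-C4 and C2-C8 each drop to a single bond. The product `BrC1=CCC[C@@H]2CCC[C@@H]12` has a six-membered ring fused to a five-membered ring, and the bromine stays on a ring double bond. At the saddle point the ring fusion is trans.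

The step drawn here, read from left to right, is an intramolecular Diels-Alder reaction.

Before any numbers, the forecaster's line of thought. The forecaster expected the diene to pay a cost for rotating out of its lowest form. The forecaster reasoned that the three-carbon chain would have to fold to let both ends reach the alkene. The forecaster judged that bromine on C3 would neither greatly help nor hinder the step. The forecaster thought the unactivated terminal alkene would offer no strong electronic help. The forecaster reasoned that two pi bonds becoming two sigma bonds should be strongly exothermic. It expected the trans-fused rings and the bromine-bearing double bond to temper that slightly.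

Now for energies: unless the sentence names something else, read every energy as electronic energy at ωB97M-V/def2-TZVP on geometries from B3LYP-D3(BJ)/def2-SVP in the gas phase and every barrier as measured from the reactant at its lowest located minimum. The climb to the saddle point comes out as a barrier of 27.8 kcal/mol at ωB97M-V/def2-TZVP//B3LYP-D3(BJ)/def2-SVP in the gas phase, in electronic energy, above the reactant at its lowest located minimum. On the climb itself, the blind forecast of 25.0 kcal/mol for the barrier in electronic energy above the reactant at its lowest located minimum at ωB97M-V/def2-TZVP//B3LYP-D3(BJ)/def2-SVP in the gas phase turned out 2.8 kcal/mol too low.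

Next, walk through the kinds of energy for that same saddle point. Zero-point energy is the vibrational energy a molecule keeps even in its lowest vibrational state. With that term included, the calculation has a barrier of 28.5 kcal/mol at ωB97M-V/def2-TZVP//B3LYP-D3(BJ)/def2-SVP in the gas phase, in electronic energy with zero-point energy, above the reactant at its lowest located minimum. Enthalpy brings a barrier of 27.3 kcal/mol at ωB97M-V/def2-TZVP//B3LYP-D3(BJ)/def2-SVP in the gas phase, in enthalpy, above the reactant at its lowest located minimum. Free energy brings a barrier of 31.1 kcal/mol at ωB97M-V/def2-TZVP//B3LYP-D3(BJ)/def2-SVP in the gas phase, in free energy (harmonic, 1 atm), above the reactant at its lowest located minimum. Changing the standard state gives a barrier of 31.1 kcal/mol at ωB97M-V/def2-TZVP//B3LYP-D3(BJ)/def2-SVP in the gas phase, in free energy (harmonic, 1 M), above the reactant at its lowest located minimum. The low-mode treatment yields a barrier of 30.3 kcal/mol at ωB97M-V/def2-TZVP//B3LYP-D3(BJ)/def2-SVP in the gas phase, in free energy (low modes after Grimme, 1 atm), above the reactant at its lowest located minimum. Its partner at the other standard state is a barrier of 30.3 kcal/mol at ωB97M-V/def2-TZVP//B3LYP-D3(BJ)/def2-SVP in the gas phase, in free energy (low modes after Grimme, 1 M), above the reactant at its lowest located minimum.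

Now keep the structures and swap the method. On the geometries optimised at B3LYP-D3(BJ)/def2-SVP, the saddle point's and those of the minima on both sides, the barrier in electronic energy above the reactant at its lowest located minimum in the gas phase comes to 23.4 kcal/mol at B3LYP-D3(BJ)/def2-SVP, 20.8 kcal/mol at PBE0-D3(BJ)/def2-SVP, 22.1 kcal/mol at PBE0-D3(BJ)/def2-TZVP and 27.8 kcal/mol at ωB97M-V/def2-TZVP. Against the method that made the geometries, from B3LYP-D3(BJ)/def2-SVP to PBE0-D3(BJ)/def2-SVP//B3LYP-D3(BJ)/def2-SVP the barrier, counted from the reactant at its lowest located minimum, falls by 2.6 kcal/mol; both barriers are in electronic energy in the gas phase. With the bigger basis set in place, from B3LYP-D3(BJ)/def2-SVP to PBE0-D3(BJ)/def2-TZVP//B3LYP-D3(BJ)/def2-SVP the barrier, counted from the reactant at its lowest located minimum, falls by 1.3 kcal/mol; both barriers are in electronic energy in the gas phase.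

Last, where the step leads. The path ends with a reaction energy of -36.1 kcal/mol at B3LYP-D3(BJ)/def2-SVP in the gas phase, in electronic energy, between the minima at the two ends of the path. The calculation also has a reaction energy of -39.3 kcal/mol at ωB97M-V/def2-TZVP//B3LYP-D3(BJ)/def2-SVP in the gas phase, in electronic energy, between the minima at the two ends of the path. It further has a reaction energy of -36.7 kcal/mol at ωB97M-V/def2-TZVP//B3LYP-D3(BJ)/def2-SVP in the gas phase, in electronic energy, between the reactant and the product, each at its lowest located minimum. The blind forecast of -40.0 kcal/mol for the reaction energy in electronic energy between the reactant and the product, each at its lowest located minimum at ωB97M-V/def2-TZVP//B3LYP-D3(BJ)/def2-SVP in the gas phase turned out 3.3 kcal/mol too low.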